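The forecaster's first thought went to the chlorine-bearing carbon in `c1c(OC)cc(Cn2cnc3ncn[c:6](c23)[Cl:8])cc1.C[NH:7]C>>C[NH+:7]([c:6]1c2c(ncn2Cc2cccc(OC)c2)ncn1)C.[Cl-:8]`. In kind, the step is an attack of a neutral amine at a chlorine-bearing heteroaryl carbon. Between the two sides C6-N7 forms and C6-Cl8 breaks, and in the products N7 bears a positive formal charge beside a chloride ion.

The forecaster reasoned that the ring nitrogens would draw electron density from C6 and make it a good electrophile. It reasoned that those nitrogens could hold the incoming negative charge. With no base present the step would separate charge. N7 would become positive and chloride would depart with the negative charge. Only the attraction between these two developing charges would offset that separation. The amine hydrogen might lean toward the departing chloride and give some help. The forecaster thought that the benzyl group near C6 would raise the barrier a little. It reasoned that the nitrogen bearing that group would donate electrons toward the pyrimidine ring and would slightly reduce its ability to accept charge. The forecaster pictured a fairly advanced transition state. N7 should be substantially bonded to C6 there, and C6-Cl8 should be stretched moderately beyond its normal length. The forecaster judged that the barrier would come from a balance of the activated ring and the help at chloride against the charge separation and the benzyl group.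

Energies and structures rest on a neural network potential, OrbMol v2. Energies are gas-phase electronic energy, counted from the isolated molecules, unless said otherwise. How high is the step? The calculation arrives at a 10.1 kcal/mol barrier. The blind guess of 30.0 kcal/mol for the barrier lies 19.9 kcal/mol over the calculated value. One starting conformer underlies the barrier.

The next question concerns the bonds at the saddle point. Wiberg bond orders and charges were computed with GFN2-xTB. That structure carries a bond order of 0.51 for C6-N7 at the saddle and a bond order of 0.79 for C6-Cl8. Between the partners, the substrate has taken up charge at the transition state, and the dimethylamine has given up charge at the transition state.

Now the lengths, beginning with the carbon-chlorine bond. The reactant shows C6-Cl8 at 1.73 Å at the path's reactant end, and the optimised saddle point has a C6-Cl8 separation of 1.88 Å at the saddle point. The guess of 2.15 Å for C6-Cl8 is 0.27 Å longer than the calculated value. The carbon-nitrogen bond comes next. The product shows C6-N7 measuring 1.46 Å in the path's last minimum, and the saddle point has C6-N7 of length 1.78 Å at the transition state. The forecast of 1.70 Å for C6-N7 is 0.08 Å shorter than the calculated value. The potential approximates ωB97M-V in def2-TZVPD. To agree with DFT on like steps, the energy of the saddle point was lowered by three tenths of a kcal/mol.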